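`c1ccc([CH:9]=[N+:3]=[N-:6])cc1.C1CC1[C:7]#[CH:2]>>c1ccc([C@H:9]2[N:3]=[N:6][CH:2]=[C:7]2C2CC2)cc1`

`c1ccc([CH:9]=[N+:3]=[N-:6])cc1.C[C:7]#[CH:2]>>C[C:7]1=[CH:2][N:6]=[N:3][C@@H:9]1c1ccccc1`

Each of the two reactions drawn here, read from left to right, is a 1,3-dipolar cycloaddition of a diazo compound to an alkyne.

The one change between the two drawings is the group on C7: the cyclopropyl member carries a three-membered carbon ring there, and the methyl member carries a methyl group. The diazo partner is phenyldiazomethane in both members. Its C9 bears a phenyl ring and one hydrogen and is joined to the chain of N3 and N6, with the formal plus charge on N3 and the formal minus charge on N6. The alkyne partner is cyclopropylacetylene in the cyclopropyl member and propyne in the methyl member. Its triple bond runs between C7 and C2, and C2 is the terminal carbon, with one hydrogen. Two bonds form: C9-C7 and N6-C2. No bond breaks outright. C9-N3 drops to a single bond, and C7-C2 goes from triple to double. The varied group sits directly on C7, an atom that gains a bond. Each product is a five-membered ring of C9, N3, N6, C2 and C7, drawn with double bonds between N3 and N6 and between C2 and C7. C9 keeps its phenyl ring and hydrogen as a saturated ring carbon.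

No structure is optimised anew for either level: the geometries are those of B3LYP-D3(BJ)/def2-SVP; all barriers here are electronic energies in the gas phase; either member's barrier starts from the separated molecules; a gap is called only where it is larger than 1.0 kcal/mol. At B3LYP/def2-SVP, the cyclopropyl member has a barrier of 22.6 kcal/mol and the methyl member one of 21.8 kcal/mol, a gap of 0.8 kcal/mol: too close to call. The barriers at B3LYP-D3(BJ)/def2-SVP are 13.3 kcal/mol for the cyclopropyl member and 14.5 kcal/mol for the methyl member: the cyclopropyl member has the lower barrier, by 1.2 kcal/mol. The change from B3LYP/def2-SVP to B3LYP-D3(BJ)/def2-SVP moves the cyclopropyl member's barrier by -9.3 kcal/mol and the methyl member's by -7.3 kcal/mol; the gap, the methyl member's barrier less the cyclopropyl member's, goes from -0.8 kcal/mol to +1.2 kcal/mol: a move of 2.0 kcal/mol. Across 407 counted pairs of 380 reactions in this class, the median size of a barrier's move is 7.0 kcal/mol, that of a gap's move 0.7 kcal/mol; 1.7 kcal/mol or less is the move of eight gaps in ten; of the 283 pairs whose gap is called at B3LYP/def2-SVP, the order at B3LYP-D3(BJ)/def2-SVP is the same in 221, the reverse in 13 and too close to call in 49; this pair is among those counted. Where a further pair of the class comes in, the gap at B3LYP-D3(BJ)/def2-SVP is estimated as the gap at B3LYP/def2-SVP, plus or minus 1.7 kcal/mol in eight cases of ten; a single barrier is another matter: its median move, 7.0 kcal/mol, is at least twice the gap's, 0.7 kcal/mol; how true either level is lies outside these numbers. This pair's own move of the gap, 2.0 kcal/mol, lies beyond the 1.7 kcal/mol that covers eight cases of ten; the order of the two is too close to call at B3LYP/def2-SVP and called at B3LYP-D3(BJ)/def2-SVP, with the cyclopropyl member the lower.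

How often such an estimate holds was counted on some computed cases of the class; for further cases it may hold less often.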